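`C/[CH:5]=[S+:8]/[O-:7].CO[C:2]#[CH:6]`

We start with the ring of five atoms in which the bonds change: C5, S8, O7, C6 and C2. Let us put the two molecules on the board and walk round it. One partner is `C/[CH:5]=[S+:8]/[O-:7]`. Here C5 carries a methyl group and a hydrogen and is double-bonded to S8, which bears a formal positive charge. S8 is joined to O7, which bears a formal negative charge. So C5, S8 and O7 make a chain of three atoms with the charged sulfur at its centre. The other partner is `CO[C:2]#[CH:6]`, with C2 and C6 joined by a triple bond. The methoxy group stands on C2, and C6 carries a hydrogen.

Now we close the ring on the board. C5 reaches C2, O7 reaches C6, and what we have drawn is `CO[C:2]1=[CH:6][O:7][S:8][C@@H:5]1C`. Two bonds form, C5-C2 and O7-C6. C5-S8 drops to a single bond. C2-C6 ends as a double bond, between the carbon with the methoxy group and the carbon that now carries O7. S8-O7 is drawn single at both ends. The formal charges on S8 and O7 are gone from the drawing, and C5 has become a stereocentre with its methyl group, its hydrogen, S8 and C2 around it.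

Throughout, by bond order is meant the Wiberg bond order in the IAO basis. That leaves three things for the calculation to settle. Where on the path does the saddle point lie? How high is it? And do the two new bonds change together or one after the other?

To walk the path we fix our energies: energies are given in electronic energy at B3LYP-D3(BJ)/def2-SVP in the gas phase, unless something else is named, and a barrier is counted from the complex of the two partners. At our opening stop we look at the two gaps in the ring, with their bond orders, and at the energy of the system. At 25% of the stretch of the path in which the bonds change the electronic energy at B3LYP-D3(BJ)/def2-SVP in the gas phase is 16.6 kcal/mol above the complex of the two partners, with C5-C2 at 2.31 Å (bond order 0.22), O7-C6 at 2.30 Å (0.19).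

Next we look for the top of the climb. Where does it stand in that stretch? The transition state lies at 35% of the stretch of the path in which the bonds change, and judged by how far the bond changes have come, the transition state is early. How high is this saddle point? The calculation places it at a barrier of 17.8 kcal/mol in electronic energy above the complex of the two partners at B3LYP-D3(BJ)/def2-SVP in the gas phase. Right beside it we set a barrier of 25.2 kcal/mol in electronic energy above the complex of the two partners at ωB97M-V/def2-TZVP//B3LYP-D3(BJ)/def2-SVP in the gas phase.

Now we follow each new bond to the middle of its change. C5-C2 is half changed at 45% of the stretch of the path in which the bonds change, and O7-C6 is half changed at 53% of that stretch. And the profile as a whole, does it hold a resting place along the way? The path runs in one stage.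

Toward the product end we come back to the same two distances and their bond orders, and to the energy of the system there. At 75% of the stretch of the path in which the bonds change the electronic energy at B3LYP-D3(BJ)/def2-SVP in the gas phase is 14.1 kcal/mol below the complex of the two partners, with C5-C2 at 1.72 Å (bond order 0.86), O7-C6 at 1.80 Å (0.80).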